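`C=[CH:8][N:2](C)O.N[CH:9]=[CH2:1]`

Start with the ring of four reacting atoms at the saddle point, C8, C9, C1 and N2, and read them off this reaction: `C=[CH:8][N:2](C)O.N[CH:9]=[CH2:1]>>C=[CH:8][C@@H:9](N)[CH2:1][N:2](C)O`. A carbon-carbon bond forms, a carbon-nitrogen bond forms, a carbon-nitrogen bond breaks and a carbon-carbon double bond becomes a single bond: this step and the other members of its class, steps that start from two molecules, taken from a public data set and computed anew, share this pattern of bonds. Membership goes by the changing bonds and by which of them share an atom, not by what else the molecules bear; the largest member has 10 non-hydrogen atoms. What are the two molecules? Take `C=[CH:8][N:2](C)O`: its nitrogen, N2, bears three groups, a methyl group, a hydroxyl group and a vinyl group. C8 is the vinyl carbon attached to N2; it carries one hydrogen and is double-bonded to an unlabelled methylene end. Now take `[CH2:1]=[CH:9]N`, which is vinylamine. C9 carries the amino group and one hydrogen, and it is double-bonded to C1, a methylene end with two hydrogens. Which bonds change, and between which atoms? C8-C9 forms, between the vinyl carbon on nitrogen and the carbon that bears the amino group. N2-C1 forms, between that same nitrogen and the methylene end of vinylamine. N2-C8 breaks, and C9-C1 drops to a single bond. What is new in `C=[CH:8][C@@H:9](N)[CH2:1][N:2](C)O`? C9 now bears four different groups: a hydrogen, the amino group, the vinyl group that C8 belongs to, and the methylene C1. It is a stereocentre, drawn with one configuration. C1 now links C9 to N2, and N2 bears the methyl group, the hydroxyl group and C1. Both barriers count from the separated molecules, at B3LYP-D3(BJ)/def2-SVP, with geometries and harmonic frequencies of that level, as ideal gases at 298.15 K and 1 atm each; in this class two molecules meet at the saddle point. A free energy of activation holds more than the electronic barrier: the changes in zero-point energy and thermal enthalpy, and the entropy change times minus the temperature. +13.2 kcal/mol: that is the correction of this step, whose barrier is 60.6 kcal/mol in electronic energy and 73.8 kcal/mol in free energy. By itself the entropy term is +13.7 kcal/mol: two molecules that moved freely are one unit at the saddle point, and that motion is now vibration. Over 210 counted steps of the class: a median correction of +14.1 kcal/mol, +12.6 kcal/mol to +15.5 kcal/mol for four in five; this step's correction lies inside that range. The rule to carry over: electronic barrier plus 14.1 kcal/mol gives the barrier in free energy, within 1.5 kcal/mol for at least four in five counted steps. Here: 74.7 kcal/mol by the sum, 73.8 kcal/mol by the calculation: 0.9 kcal/mol apart, inside the margin.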